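I start with what is drawn. The tert-butyl member: `CC(C)(C)c1cs[c:5]([N:9]=[N+:4]=[N-:1])[n:8]1>>CC(C)(C)c1cs[c:5]2[n:9][n:4][n:1][n:8]12`. The trifluoromethyl member starts from `[N-:1]=[N+:4]=[N:9][c:5]1[n:8]c(C(F)(F)F)cs1`. Both reactants are thiazole rings. C5 stands between sulfur and the ring nitrogen N8, and it carries the azide chain N9, N4, N1. The varied group stands on the ring carbon bonded to N8. That carbon gains no bond, so the group sits next to a reacting atom and on neither end of the new bond. The two members differ in that group and in nothing else. N8-N1 forms. The product has a new five-membered ring fused to the thiazole. That much I can commit to from the drawing alone.

Now the effect of the group. The forecaster reasoned that N8 would donate its lone pair to N1. It argued that the tert-butyl group would release electrons toward N8 and make the lone pair more available. It reasoned that the trifluoromethyl group would pull density away from N8 and make the lone pair less available. The forecaster also thought that electron withdrawal would disfavour the closed ring. It concluded that the tert-butyl member would have the lower barrier, and it guessed the size of the gap.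

I need energies now. Unless something else is named, an energy here is an electronic energy at ωB97M-V/def2-TZVP on geometries from B3LYP-D3(BJ)/def2-SVP in the gas phase, and a barrier is counted from the reactant at its lowest located minimum. On the order of the two barriers: the blind forecast that the tert-butyl member would have the lower barrier holds: the barrier in electronic energy above the reactant at its lowest located minimum at ωB97M-V/def2-TZVP//B3LYP-D3(BJ)/def2-SVP in the gas phase for the trifluoromethyl member, 24.0 kcal/mol, is higher than that for the tert-butyl member, 21.5 kcal/mol. The blind forecast of 2.0 kcal/mol for the gap by which the tert-butyl member would lie below the other, both barriers taken in electronic energy above the reactant at its lowest located minimum at ωB97M-V/def2-TZVP//B3LYP-D3(BJ)/def2-SVP in the gas phase, came out 0.5 kcal/mol too small, which counts as a hit. Going from one member to the other, the barrier in electronic energy above the reactant at its lowest located minimum at ωB97M-V/def2-TZVP//B3LYP-D3(BJ)/def2-SVP in the gas phase of the tert-butyl member lies 2.5 kcal/mol below that of the trifluoromethyl member.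

Now I look inside the two transition states. By bond order is meant the Wiberg bond order in the IAO basis, by charge the IAO charge, at B3LYP-D3(BJ)/def2-SVP. What sits on the two ends of N8-N1? At the ring end I find N8 with a charge of -0.22 e at the transition state of the tert-butyl member and N8 with a charge of -0.20 e at the transition state of the trifluoromethyl member. At the azide end, the charge on N1 at the transition state of the trifluoromethyl member, -0.03 e, is more positive than that at the transition state of the tert-butyl member, -0.06 e.

Next question: where does each saddle point sit on the path? The transition state of the tert-butyl member is early. The transition state of the trifluoromethyl member is central.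

Then I go to the end of the step. Here the reaction energy in electronic energy between the separate, relaxed molecules of the two sides at ωB97M-V/def2-TZVP//B3LYP-D3(BJ)/def2-SVP in the gas phase for the tert-butyl member, -2.2 kcal/mol, is lower than that for the trifluoromethyl member, 4.3 kcal/mol.

One check remains, on the method that gave the geometries. The barrier in electronic energy above the reactant at its lowest located minimum at B3LYP-D3(BJ)/def2-SVP in the gas phase for the trifluoromethyl member, 26.4 kcal/mol, is higher than that for the tert-butyl member, 23.3 kcal/mol.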